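A: Start from the reactant, `C=C(C)[N:2](C)[C:4]#[N:3]`. N2 is an amine nitrogen that carries a methyl group, an isopropenyl group and the cyano carbon C4. C4 is triply bonded to the terminal nitrogen N3.

B: And the product?

A: `C=C(C)[N@@+:2]1(C)[N:3]=[C-:4]1`. N3 is now bonded to N2 as well as to C4, so N2, N3 and C4 make up a small ring. N2 bears a positive formal charge, C4 a negative one. The methyl and isopropenyl groups stay on N2 untouched.

B: Then as drawn a single new bond is needed.

A: Yes, N2-N3 forms. The drawn triple bond between C4 and N3 becomes a double bond in the product. At the saddle point the reacting atoms form a ring of three atoms, the same N2, N3 and C4.

B: A neutral molecule turns into one with separated formal charges. How high is the barrier, and how does its value depend on the level chosen?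

A: The convention comes before any number: unless something else is named, an energy here is an electronic energy at B3LYP-D3(BJ)/def2-SVP in the gas phase, and a barrier is counted from the minimum at the reactant end of the path. The saddle point and the minima on both sides were optimised there, and the other levels are single points on those geometries.

B: Then the geometry's own level.

A: For the closure the calculation gives a barrier of 77.9 kcal/mol in electronic energy above the minimum at the reactant end of the path at B3LYP-D3(BJ)/def2-SVP in the gas phase. Between the ends of the path it gives a reaction energy of 68.2 kcal/mol in electronic energy between the minima at the two ends of the path at B3LYP-D3(BJ)/def2-SVP in the gas phase.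

B: Take the same functional and basis set next, with the dispersion term left out. What does the barrier do?

A: The calculation gives a barrier of 78.4 kcal/mol in electronic energy above the minimum at the reactant end of the path at B3LYP/def2-SVP//B3LYP-D3(BJ)/def2-SVP in the gas phase. As for the shift, going from B3LYP-D3(BJ)/def2-SVP to B3LYP/def2-SVP//B3LYP-D3(BJ)/def2-SVP, in electronic energy in the gas phase, moves the barrier, counted from the minimum at the reactant end of the path, by 0.5 kcal/mol, which counts as about the same. The product end comes with a reaction energy of 68.8 kcal/mol in electronic energy between the minima at the two ends of the path at B3LYP/def2-SVP//B3LYP-D3(BJ)/def2-SVP in the gas phase.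

B: Now the other functional, with the other basis set.

A: There the calculation gives a barrier of 79.4 kcal/mol in electronic energy above the minimum at the reactant end of the path at M06-2X/def2-TZVP//B3LYP-D3(BJ)/def2-SVP in the gas phase, and for the two ends it gives a reaction energy of 64.7 kcal/mol in electronic energy between the minima at the two ends of the path at M06-2X/def2-TZVP//B3LYP-D3(BJ)/def2-SVP in the gas phase.

B: And against the geometry's own level?

A: For the barrier, going from B3LYP-D3(BJ)/def2-SVP to M06-2X/def2-TZVP//B3LYP-D3(BJ)/def2-SVP, in electronic energy in the gas phase, raises the barrier, counted from the minimum at the reactant end of the path, by 1.5 kcal/mol.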